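I begin with what the forecaster could see. It saw the structures, the bonds that change, the level, the medium and what was asked. It saw no number of the calculation.

So I read the reaction too: `c1cc(/[N:10]=[CH:1]/[C@@H]2C[C@H]3C[C@@H]2C=C3)ccc1F.[C:6]1([N:8]2[C@H]([C:2](=O)[OH:3])CCC2)=[CH:4]CCCC1>>[N+:8]1(/CCC[C@H]1[C:2](=O)[O-:3])=[C:6]1\[C@H:4](CCCC1)[C@H:1]([NH:10]c1ccc(F)cc1)[C@H]1[C@@H]2C[C@@H](C=C2)C1`.

As drawn, the step is an addition of a proline enamine to an imine.

I fix the labels. C1 is the imine carbon, double-bonded to N10. N10 bears the fluorophenyl ring. C1 bears the bicyclic group. C4 and C6 share the enamine double bond, and C6 carries N8, the proline nitrogen. C2 is the carbon of the acid group on that proline ring, and its O3 carries H3.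

Now the changes. Two bonds form and one breaks: C1-C4 and N10-H3 form, H3-O3 breaks. C6-C4 turns into a single bond. N8-C6 turns into a double bond. N10-C1 falls to a single bond. In the product N8 bears a formal positive charge and O3 a formal negative charge.

The drawing gives no height and no position for H3. So I retell the forecast on both.

The forecaster reasoned that the acid group would activate the imine for the neutral enamine. It reasoned that a cyclohexanone enamine would be a good nucleophile. In the gas phase the charge separation should be costly, and the forecaster judged that the compact ion pair would offset much of that cost. The forecaster guessed a figure for the barrier from these points.

Then H3. The forecaster argued that N10 would be more basic than the carboxylate once negative charge gathered on it. It expected protonation to drive the addition. It expected H3 to stay shared because the carboxylate would be the only counterion for the cation. It guessed H3 slightly closer to N10 than to O3, with the oxygen-hydrogen bond stretched.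

Now I need an energy. The scale is gas-phase electronic energy, from the two partners' complex. A neural network potential named OrbMol v2 produced both energies and geometries.

The height comes next. The computation shows a barrier of 13.7 kcal/mol, and the blind guess of 13.0 kcal/mol for the barrier lay 0.7 kcal/mol too low. The start is one located arrangement of the partners, in one conformer, which need not be the lowest.

I note the balance of the whole step too. It has a reaction energy that comes to -3.7 kcal/mol from one end of the path to the other.

Now the saddle point itself. Wiberg bond orders were computed with GFN2-xTB.

I take the new carbon-carbon bond. The saddle point has C1-C4 at 2.41 Å in the transition structure and a bond order of 0.23 for C1-C4. The product has C1-C4 of length 1.58 Å in the path's last minimum.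

I go to the enamine part. There I find a bond order of 1.49 for C6-C4 in the transition structure and a bond order of 1.30 for N8-C6.

I go to the imine and the acid group. There I find a bond order of 1.47 for N10-C1 and a bond order of 1.40 for O3-C2.

That leaves H3, and I take its nitrogen side. The product has N10-H3 measuring 1.02 Å at the product end. The saddle point has a bond order of 0.76 for N10-H3 at the saddle. Its geometry has N10-H3 at 1.06 Å at the transition state, and the guess of 1.20 Å for N10-H3 lay 0.14 Å too long.

Now its oxygen side. The reactant has H3-O3 measuring 0.99 Å at the start of the path. The saddle point has a bond order of 0.12 for H3-O3 in the transition structure. Its geometry has H3-O3 at 1.57 Å at the transition state, and the forecast of 1.30 Å for H3-O3 ended up 0.27 Å too short. The potential was trained to match ωB97M-V/def2-TZVPD. One shift fitted to DFT on related steps lowered the energy of the saddle point by three tenths of a kcal/mol. The electronic energies contain no zero-point energy, while a hydrogen moves in this step.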